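`CC(C)(C)O[C@:2]1(C)[CH:4]=[CH:6][CH2:9]1>>CC(C)(C)O/[C:2](C)=[CH:4]/[CH:6]=[CH2:9]`

`C[C@:2]1(C2OCCO2)[CH:4]=[CH:6][CH2:9]1>>C/[C:2](C1OCCO1)=[CH:4]\[CH:6]=[CH2:9]`

Read from left to right, both reactions drawn here are of one class: each is an electrocyclic ring opening of a cyclobutene.

One group separates the two structures: the tert-butoxy member carries a tert-butoxy group where the 1,3-dioxolan-2-yl member carries a 1,3-dioxolan-2-yl group. Each reactant is a cyclobutene, a four-membered carbon ring with one double bond in the ring. The labels run alike in both members: C2 is the quaternary ring carbon, C4 and C6 are the two alkene carbons, and C9 is the ring methylene, bonded to C2 and C6. C2 bears a methyl group in both reactions. In both reactions C2-C9 breaks, and no new pair of atoms is joined. C2-C4 rises to a double bond, C6-C9 rises to a double bond, and C4-C6 drops to a single bond. The changed group stands directly on C2, one end of the bond that breaks. In the tert-butoxy member it is attached through its oxygen, and in the 1,3-dioxolan-2-yl member through the carbon between its two oxygens. The products are open-chain conjugated dienes with the carbon sequence C2, C4, C6, C9. C9 is the terminal methylene, and C2 keeps the methyl group and the changed group.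

For either member a barrier is the height above the reactant at its lowest located minimum; the barriers are given in electronic energy, all of them at B3LYP-D3(BJ)/def2-SVP; both media use one set of geometries, optimised in the gas phase; which barrier is the lower is said only for gaps over 1.0 kcal/mol.

For the tert-butoxy member the barrier in the gas phase is 24.6 kcal/mol, for the 1,3-dioxolan-2-yl member it is 39.6 kcal/mol, a gap of 15.0 kcal/mol with the tert-butoxy member as the lower.

The barriers in a conductor-like polarizable continuum model of toluene are 24.6 kcal/mol for the tert-butoxy member and 39.4 kcal/mol for the 1,3-dioxolan-2-yl member; the tert-butoxy member's is the lower by 14.8 kcal/mol.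

The change from the gas phase to the conductor-like model of toluene moves the tert-butoxy member's barrier by 0.0 kcal/mol and the 1,3-dioxolan-2-yl member's by -0.2 kcal/mol; with its sign, as the 1,3-dioxolan-2-yl member's barrier less the tert-butoxy member's, the gap reads +15.0 kcal/mol and then +14.8 kcal/mol: a move of 0.2 kcal/mol.

Taking the counted pairs of the class together, 177 pairs of 120 reactions, barriers move by 0.1 kcal/mol in the median, gaps by 0.1 kcal/mol, each taken without its sign; in eight of ten pairs the gap moves by 0.2 kcal/mol at most; among the 110 pairs with a called gap in the gas phase the order is the same in the conductor-like model of toluene for 108, the other way round for none and too close to call for 2; this pair is among those counted.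

With a further pair of the class in view, the gap in the conductor-like model of toluene is usually found within 0.2 kcal/mol of the gap in the gas phase; the barriers themselves move no further in this class: 0.1 kcal/mol in the median against 0.1 kcal/mol; none of these numbers says how accurate the continuum model is.

This pair's own move of the gap, 0.2 kcal/mol, lies within the 0.2 kcal/mol that covers eight cases of ten; and the order stands: the lower barrier is the tert-butoxy member's in the gas phase and in the conductor-like model of toluene.

How often such an estimate holds was counted on some computed cases of the class; for further cases it may hold less often.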